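Groups at the reacting atoms, straight off the drawing: `C[Si](C)(C)C[SiH2:3][CH2:6]/[CH:1]=[CH:5]/C>>C[Si](C)(C)C[SiH2:3][C@H:5](C)[CH:1]=[CH2:6]`. In the reactant `C/[CH:5]=[CH:1]/[CH2:6][SiH2:3]C[Si](C)(C)C`, Si3 carries two hydrogens and a trimethylsilylmethyl group, that is, a methylene linking it to a second silicon with three methyl groups on it. That second silicon is unlabelled, and its bonds are the same on both sides of the arrow. The remaining bond of Si3 goes to C6, a methylene carbon with two hydrogens. C6 is joined to C1, which bears one hydrogen, and C1 is double-bonded to C5, with the double bond drawn trans. C5 bears one hydrogen and a methyl group. In the product `[CH2:6]=[CH:1][C@@H:5](C)[SiH2:3]C[Si](C)(C)C` the same atoms are connected differently. Si3 is bonded to C5, which now has four different neighbours (Si3, C1, the methyl group and a hydrogen) and is drawn with one defined configuration. C1 carries C6 as a terminal methylene.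

The step drawn here, read from left to right, is a 1,3-silyl shift of an allylsilane.

My account of the bonds, so I can rebuild it later from the drawing alone. Si3-C5 forms. Si3-C6 breaks. C6-C1 rises to a double bond, and C1-C5 drops to a single bond. That makes one bond formed, one broken and two changing order, and all four touch either Si3 or C1. C1 is the middle atom of the three-carbon unit: it is bonded to both C5 and C6 on both sides of the arrow, and as drawn it has no bond to Si3 in either structure. Si3 swaps one carbon neighbour for another and keeps its two hydrogens and its trimethylsilylmethyl group. No hydrogen changes its atom: C6 has two on both sides, C1 has one, and C5 has one. The methyl group stays on C5, so in the product it stands on the carbon that carries silicon, next to the new vinyl end.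

Energies are electronic, at B3LYP-D3(BJ)/def2-SVP in the gas phase, counted from the minimum at the reactant end of the path; how far a bond has come means the share made of its change in Wiberg bond order between the path's two ends. This step's barrier is 49.8 kcal/mol and its reaction energy +3.5 kcal/mol. The saddle point in numbers: Si3-C5 2.33 Å (bond order 0.27) and Si3-C6 2.33 Å (bond order 0.26). At the saddle point the two forming and breaking bonds have come 51% of their way on the mean; its class, 45 steps computed alike, has a median of 52%, with eight of ten from 50% to 54%: this step lies at the lower edge of that span, within a point of its end. These steps split at their median reaction energy, +4.2 kcal/mol: the less uphill half has its saddle points at a median of 51%, the other half at 53%: in this class the bonds have come less far at the saddle points of the less uphill steps; this step is of the less uphill half. Three classes computed alike, in the order of their median reaction energies, each with that median and with the median of how far the bonds have come at its saddle points: 662 steps of the kind a 1,3-dipolar cycloaddition of a nitrile sulfide to an alkene: -34.8 kcal/mol, 27%; 124 steps of the kind a transfer of two hydrogens from formic acid to a carbonyl group, drawn as one step: -17.4 kcal/mol, 42%; this step's own class, 45 steps: +4.2 kcal/mol, 52%. In 0 of every 100 steps of this step's class the bond that stands in Si3-C5's place is further along at the saddle point than the one in Si3-C6's, in 100 the other way round; in 0 the two are level or no call can be made; in this step Si3-C6 is the further along. A next step of this step's class has 2 points to allow for around the class's median: eight of ten or more of its steps keep within that; less far the less uphill that next step is. At the more reliable ωB97M-V/def2-TZVP the median reaction energy for the 1,3-dipolar cycloaddition of a nitrile sulfide to an alkene would be about -45 kcal/mol in place of -34.8 kcal/mol.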